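`C1CC([C:2]([S:6][CH2:5][CH:9]=[CH2:8])=[CH2:4])C1`

Which bonds have to be made and broken here? You have to form C4-C8, and you have to break S6-C5, in this step: `C1CC([C:2]([S:6][CH2:5][CH:9]=[CH2:8])=[CH2:4])C1>>C1CC([C:2](=[S:6])[CH2:4][CH2:8][CH:9]=[CH2:5])C1`. The step drawn here, read from left to right, is a Claisen-type [3,3]-sigmatropic rearrangement of an allyl vinyl or allyl aryl ether, sulfide or amine.

What are you looking at on the left? The reactant, `[CH2:8]=[CH:9][CH2:5][S:6][C:2](=[CH2:4])C1CCC1`, is a sulfide, and its sulfur S6 holds two carbon groups. On one side of S6 stands C2, a vinyl carbon: it has a double bond to the terminal methylene C4, and it carries a cyclobutyl group. On the other side stands the allyl group: the methylene C5 is bonded to S6, then comes the methine C9, and C9 has a double bond to the terminal methylene C8. The ring of the cyclobutyl group has four carbons, and none of its bonds is among those that change.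

Where do the two ends of the new bond lie? Follow the chain from C4 through C2, S6, C5 and C9 to C8, and you find that C4 and C8 are its two ends. Both are methylene carbons, and neither bears a substituent.

What becomes of the double bonds? C2-S6 rises to a double bond and C4-C2 drops to a single bond, while C5-C9 rises to a double bond and C9-C8 drops to a single bond. At the saddle point the reacting atoms form a ring of six atoms, in the shape of a chair.

And on the right? The product, `[CH2:5]=[CH:9][CH2:8][CH2:4][C:2](=[S:6])C1CCC1`, is a thioketone: S6 is now bonded to C2 alone, and a four-carbon chain with a terminal double bond stands on C2 in place of the vinyl end.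

Gas phase, electronic energies, barriers from the reactant at its lowest located minimum; the geometries come from B3LYP-D3(BJ)/def2-SVP. The barrier of this step: 24.0 kcal/mol at M06-2X/def2-TZVP; 25.4 kcal/mol at ωB97M-V/def2-TZVP; the move, +1.4 kcal/mol. That move has a median of -1.1 kcal/mol in its class (2,091 steps computed alike) and runs from -1.6 kcal/mol to -0.2 kcal/mol in eight of ten: this step lies over the upper end of that span. In eight of ten or more of these steps the class's median, added to the barrier at M06-2X/def2-TZVP, gave the barrier at ωB97M-V/def2-TZVP to within 0.9 kcal/mol: on a next step of the class computed alike allow for that much. On this step itself 24.0 kcal/mol with the median added gives 22.9 kcal/mol, 2.5 kcal/mol from the 25.4 kcal/mol at ωB97M-V/def2-TZVP: outside that allowance.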